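`COC[C:10](=[O:5])[CH:9]=[C:8]=[O:2].C1C[C:3](=[O:7])C1>>COC[C:10]1=[CH:9][C:8](=[O:2])[O:7][C:3]2(CCC2)[O:5]1`

`FC(F)(F)[C:10]([CH:9]=[C:8]=[O:2])=[O:5].C1C[C:3](=[O:7])C1>>FC(F)(F)[C:10]1=[CH:9][C:8](=[O:2])[O:7][C:3]2(CCC2)[O:5]1`

The pair shown is made of two reactions of a single class: from left to right as drawn, a [4+2] cycloaddition of an alpha-oxoketene with a carbonyl compound to a 1,3-dioxin-4-one each time.

One group is swapped between these two drawings: the methoxymethyl member carries a methoxymethyl group on C10, and the trifluoromethyl member carries a trifluoromethyl group on that same atom. On the left-hand side of each reaction stand two separate molecules: the oxoketene bearing that group, and cyclobutanone. On the right-hand side stands one molecule, a six-membered ring holding two oxygens, with the cyclobutane ring attached through one shared carbon. For both members the drawing is the same at the reacting atoms. O5-C3 forms, and C8-O7 forms. No connection between two atoms is lost outright; what goes is double bonds. O5-C10 drops to a single bond, C9-C8 drops to a single bond, and C3-O7 drops to a single bond, while C10-C9 rises to a double bond. On the left, C10 is the carbonyl carbon of the oxoketene. On the right, it is a ring carbon bonded to O5 and double-bonded to C9. The changed group stays bonded to C10 on both sides, so it stands directly on an atom whose bonds change, and that atom is next to O5, one end of a new bond.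

Two reaction energies within 1.0 kcal/mol of each other are too close to call; otherwise the more negative one is named as the lower; reactants and products keep their gas-phase structures, and the solvent model is applied to these in a single-point calculation; what is compared throughout is the electronic reaction energy at B3LYP-D3(BJ)/def2-SVP; a reaction energy is, for both members, the difference between the separate, relaxed molecules of the two sides, left-hand side subtracted from right-hand side.

The methoxymethyl member has a reaction energy of -26.6 kcal/mol in the gas phase, the trifluoromethyl member one of -29.9 kcal/mol: a difference of 3.3 kcal/mol, and the trifluoromethyl member lies lower.

In a conductor-like polarizable continuum model of acetonitrile the reaction energy of the methoxymethyl member is -24.4 kcal/mol and that of the trifluoromethyl member -27.0 kcal/mol: the trifluoromethyl member is lower in reaction energy by 2.6 kcal/mol.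

Run the trifluoromethyl member's reaction forwards and the methoxymethyl member's backwards, on paper: the energy of that exchange is the trifluoromethyl member's reaction energy less the methoxymethyl member's.

The methoxymethyl member's reaction energy shifts by +2.2 kcal/mol between the gas phase and the conductor-like model of acetonitrile; the trifluoromethyl member's shifts by +2.9 kcal/mol; the difference was -3.3 kcal/mol and becomes -2.6 kcal/mol: a change of 0.7 kcal/mol.

From 468 reactions of this class 824 pairs were formed and counted: one reaction energy shifts by 1.7 kcal/mol and a pair's difference by 0.5 kcal/mol (median sizes); in eight pairs out of ten the difference changes by 1.1 kcal/mol at most; of 551 pairs with a lower member in the gas phase, that member is still the lower in the conductor-like model of acetonitrile in 502, the other one in 1, and the call is too close in 48; that count includes this pair.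

Looking ahead to the next pair of this class, the difference in the gas phase serves as the estimate in the conductor-like model of acetonitrile, to within 1.1 kcal/mol eight times out of ten; of the 551 ranked pairs the ranking survives in 502; single reaction energies are shifted at least twice as much, 1.7 kcal/mol against 0.5 kcal/mol in the median; the accuracy of the continuum model is not what these counts test.

This pair's own difference changes by 0.7 kcal/mol between the two settings, within the rule's 1.1 kcal/mol; and the trifluoromethyl member keeps the lower reaction energy from the gas phase to the conductor-like model of acetonitrile.

How often such an estimate holds was counted on some computed cases of the class; for further cases it may hold less often.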